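`C1CC1/[CH:7]=[S+:2]/[O-:8].C[C:9]#[C:6]Br>>C[C:9]1=[C:6](Br)[O:8][S:2][C@H:7]1C1CC1`

`C1CC1/[CH:7]=[S+:2]/[O-:8].C[C:9]#[C:6]c1ccoc1>>C[C:9]1=[C:6](c2ccoc2)[O:8][S:2][C@@H:7]1C1CC1`

The pair shown is made of two reactions of a single class: from left to right as drawn, a 1,3-dipolar cycloaddition of a sulfine (a thiocarbonyl oxide) to an alkyne each time.

One group on the alkyne separates these two reactions: C6 carries a bromine atom in the bromo member and a 3-furyl group, attached through a ring carbon, in the 3-furyl member. On the left-hand side of each reaction stand two molecules. One is the same sulfine in both members: C7 bears a cyclopropyl ring and a hydrogen and is double-bonded to S2, and S2 holds O8, drawn with a positive charge on S2 and a negative charge on O8. The other is the alkyne, with a methyl group on C9 and the C9-C6 triple bond. On the right-hand side stands one molecule, a ring of five atoms: C7, S2, O8, C6 and C9. Two bonds are new, C7-C9 and O8-C6, and they close that ring. The C7-S2 double bond drops to a single bond, the C9-C6 triple bond is now a double bond, and the two formal charges are gone. These changes are the same in both members. The varied group sits directly on an atom whose bonds change: on the left at the end of the triple bond, on the right on the ring carbon that holds O8 and the double bond to C9.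

Right-hand side less left-hand side, taken between the separate, relaxed molecules of the two sides: that is either member's reaction energy; which member has the lower, that is the more negative, reaction energy is said only for differences above 1.0 kcal/mol; what is compared throughout is the electronic reaction energy at B3LYP-D3(BJ)/def2-SVP; reactants and products keep their gas-phase structures, and the solvent model is applied to these in a single-point calculation. For the reaction energy in the gas phase the calculation returns -65.5 kcal/mol for the bromo member and -60.5 kcal/mol for the 3-furyl member, so that the bromo member lies 5.0 kcal/mol lower. The bromo member's reaction energy in a conductor-like polarizable continuum model of toluene amounts to -62.8 kcal/mol, the 3-furyl member's to -57.4 kcal/mol; the bromo member's reaction energy is the lower of the two, by 5.4 kcal/mol. The 3-furyl member's reaction energy less the bromo member's equals the energy of an exchange on paper, in which the 3-furyl member's reaction runs forwards and the bromo member's backwards. The step from the gas phase to the conductor-like model of toluene changes the reaction energy of the bromo member by +2.7 kcal/mol and that of the 3-furyl member by +3.1 kcal/mol: the difference goes from +5.0 kcal/mol to +5.4 kcal/mol, a change of 0.4 kcal/mol. From 461 reactions of this class 566 pairs were formed and counted: one reaction energy shifts by 2.5 kcal/mol and a pair's difference by 0.3 kcal/mol (median sizes); in eight pairs out of ten the difference changes by 0.5 kcal/mol at most; of 435 pairs with a lower member in the gas phase, that member is still the lower in the conductor-like model of toluene in 422, the other one in none, and the call is too close in 13; this pair was itself counted. Given a further pair from this class, take the difference in the conductor-like model of toluene to be its value in the gas phase: within 0.5 kcal/mol of that value eight times out of ten; in 422 of the 435 ranked pairs the lower member stays the same; the 0.3 kcal/mol of a difference compares with 2.5 kcal/mol for a reaction energy on its own: at least double; the 0.5 kcal/mol reflects how the differences scatter, not how accurate the continuum model is. Held against that rule, this pair's difference changes by 0.4 kcal/mol, within the rule's 0.5 kcal/mol; the ranking is the same both times: the bromo member lies lower in the gas phase and in the conductor-like model of toluene.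

How often such an estimate holds was counted on some computed cases of the class; for further cases it may hold less often.

Oxidised sulfur needs a larger basis than def2-SVP. B3LYP-D3(BJ)/def2-SVP puts the gas-phase reaction energies too low: on the same geometries ωB97M-V/def2-TZVP gives -54.7 kcal/mol for the bromo member and -49.9 kcal/mol for the 3-furyl member.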